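In `CC(=O)C1(C)CC[C:9](=[O+:1][O-:4])[CH2:2]C1>>CC(=O)[C@@]1(C)CC[C:9]([O:1][OH:4])=[CH:2]C1` one bond has to be made, H2-O4, and one has to be broken, H2-C2. The reactant is built on a ring of six carbons, and one of these carries both a methyl group and an acetyl group. C9 bears O1, and O1 bears O4; as drawn, O1 has a formal positive charge and O4 a formal negative one. C2 is a ring neighbour of C9 and holds H2. In the drawn product O4 carries the former H2, C2-C9 rises to a double bond and C9-O1 drops to a single bond. The step drawn here, read from left to right, is a 1,4-shift of a hydrogen from the syn alkyl group of a carbonyl oxide to its end oxygen.

The saddle point and the minima on both sides were optimised at B3LYP-D3(BJ)/def2-SVP in gas phase, and every other level in this discussion is a single point on those geometries. How high is the barrier at the level of the geometries? What does each single point return for the barrier and the reaction energy, and how far does each barrier lie from the first value? The level is B3LYP-D3(BJ)/def2-SVP in the gas phase, the energies are given in electronic energy and a barrier is counted from the minimum at the reactant end of the path, unless something else is named. The step carries a barrier of 14.7 kcal/mol in electronic energy above the minimum at the reactant end of the path at B3LYP-D3(BJ)/def2-SVP in the gas phase. Between its two ends the calculation finds a reaction energy that comes to -18.8 kcal/mol in electronic energy between the minima at the two ends of the path at B3LYP-D3(BJ)/def2-SVP in the gas phase.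

The first change concerns the basis set alone. This single point returns a barrier of 17.3 kcal/mol in electronic energy above the minimum at the reactant end of the path at B3LYP-D3(BJ)/6-31G(d)//B3LYP-D3(BJ)/def2-SVP in the gas phase. From B3LYP-D3(BJ)/def2-SVP to B3LYP-D3(BJ)/6-31G(d)//B3LYP-D3(BJ)/def2-SVP the barrier, counted from the minimum at the reactant end of the path, rises by 2.6 kcal/mol; both barriers are in electronic energy in the gas phase. For the two ends of the step, the same single point has a reaction energy that comes to -15.2 kcal/mol in electronic energy between the minima at the two ends of the path at B3LYP-D3(BJ)/6-31G(d)//B3LYP-D3(BJ)/def2-SVP in the gas phase.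

The next single point keeps that basis set and changes the functional. Here the step carries a barrier of 16.3 kcal/mol in electronic energy above the minimum at the reactant end of the path at M06-2X/6-31G(d)//B3LYP-D3(BJ)/def2-SVP in the gas phase. From B3LYP-D3(BJ)/def2-SVP to M06-2X/6-31G(d)//B3LYP-D3(BJ)/def2-SVP the barrier, counted from the minimum at the reactant end of the path, rises by 1.6 kcal/mol; both barriers are in electronic energy in the gas phase. Its figure for the two ends is a reaction energy that comes to -20.9 kcal/mol in electronic energy between the minima at the two ends of the path at M06-2X/6-31G(d)//B3LYP-D3(BJ)/def2-SVP in the gas phase.

The remaining single point returns to the basis set of the optimisation and brings in a third functional. The step now has a barrier of 12.8 kcal/mol in electronic energy above the minimum at the reactant end of the path at PBE0-D3(BJ)/def2-SVP//B3LYP-D3(BJ)/def2-SVP in the gas phase. From B3LYP-D3(BJ)/def2-SVP to PBE0-D3(BJ)/def2-SVP//B3LYP-D3(BJ)/def2-SVP the barrier, counted from the minimum at the reactant end of the path, falls by 1.9 kcal/mol; both barriers are in electronic energy in the gas phase. For the two ends, this single point gives a reaction energy that comes to -19.3 kcal/mol in electronic energy between the minima at the two ends of the path at PBE0-D3(BJ)/def2-SVP//B3LYP-D3(BJ)/def2-SVP in the gas phase.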